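`COC(O)N[CH2:8][CH2:6][NH2:7]`

Three bonds to track. C8-C6 breaks. C6-H6 breaks. C8-H6 forms. I start from `COC(O)N[CH2:8][CH2:6][NH2:7]`. C8 is a methylene carbon, bonded to the chain nitrogen on one side and to C6 on the other. C6 carries H6 and the amino nitrogen N7.

What does the step do? H6 leaves C6 and ends on the neighbouring carbon C8, while the link between these two carbons is cut. The chain fragment keeps C8, which is now a methyl group on nitrogen: `COC(O)N[CH3:8]`. The other fragment is what remains of C6 and N7: `[NH2+:7]=[CH-:6]`. There C6 has one hydrogen and a formal negative charge, and N7 a formal positive charge. C6-N7 rises to a double bond as drawn.

Now the saddle point. C8, C6 and H6 form a three-membered ring there. N7 stands outside that ring, and C6-N7 is the changing bond that lies outside it.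

I commit to this picture and turn to the energies. How high is the barrier? How does the number differ from one level to another? What does the fragmentation cost between the two minima?

The convention comes next: energies are given in electronic energy at B3LYP-D3(BJ)/def2-SVP in the gas phase, unless something else is named, and a barrier is counted from the minimum at the reactant end of the path.

For the climb to the saddle point, with the saddle point and the minima on both sides kept as optimised at B3LYP-D3(BJ)/def2-SVP, the barrier in electronic energy above the minimum at the reactant end of the path in the gas phase comes to 73.9 kcal/mol at B3LYP-D3(BJ)/def2-SVP, 73.8 kcal/mol at B3LYP/def2-SVP and 81.6 kcal/mol at ωB97M-V/def2-TZVP.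

I take the levels one at a time, beginning with the sibling of the geometry's own level. Here going from B3LYP-D3(BJ)/def2-SVP to B3LYP/def2-SVP//B3LYP-D3(BJ)/def2-SVP, in electronic energy in the gas phase, moves the barrier, counted from the minimum at the reactant end of the path, by 0.1 kcal/mol, which counts as about the same. For the two ends of the path I find a reaction energy of 49.7 kcal/mol in electronic energy between the minima at the two ends of the path at B3LYP-D3(BJ)/def2-SVP in the gas phase. The sibling level has a reaction energy of 49.2 kcal/mol in electronic energy between the minima at the two ends of the path at B3LYP/def2-SVP//B3LYP-D3(BJ)/def2-SVP in the gas phase.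

Now the remaining level, with its other name and other basis set. Here going from B3LYP-D3(BJ)/def2-SVP to ωB97M-V/def2-TZVP//B3LYP-D3(BJ)/def2-SVP, in electronic energy in the gas phase, raises the barrier, counted from the minimum at the reactant end of the path, by 7.8 kcal/mol. And what of the fragments against the starting chain? The single points yield a reaction energy of 49.9 kcal/mol in electronic energy between the minima at the two ends of the path at ωB97M-V/def2-TZVP//B3LYP-D3(BJ)/def2-SVP in the gas phase.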